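`C[Si](C)(C)O/[CH:7]=[CH:4]/[CH2:2][O:6][C:5]#[N:8]`

Six atoms take part: C7, C4, C2, O6, C5, N8. I trace them in `C[Si](C)(C)O/[CH:7]=[CH:4]/[CH2:2][O:6][C:5]#[N:8]`. C7 is double-bonded to C4. C4 carries the methylene C2. C2 hangs on O6, and O6 holds the cyano carbon C5 with its nitrogen N8. Now I look at the other side, `C[Si](C)(C)O[C@@H:7]([CH:4]=[CH2:2])[N:8]=[C:5]=[O:6]`. There N8 sits on C7, and C2 is a free methylene end.

I commit to the bond list. N8-C7 forms. O6-C2 breaks. C4-C7 drops to a single bond. C2-C4 rises to a double bond. N8-C5 goes from triple to double as drawn. C5-O6 rises to a double bond. The silyloxy group stays on C7 throughout, and C7 becomes a stereocentre. At the saddle point the reacting atoms form a ring of six atoms. The chain end N8 reaches round to C7 while O6 lets go of C2.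

That settles the step. Now I need energies, and I need to say what they mean. My convention: what follows is electronic energy at B3LYP-D3(BJ)/def2-SVP in the gas phase wherever nothing else is named, with each barrier counted from the reactant at its lowest located minimum. The saddle point and the minima on both sides were optimised at that level; every other level is a single point on those structures.

How high is the barrier at the geometry's own level? The optimised structures yield a barrier in electronic energy above the reactant at its lowest located minimum at B3LYP-D3(BJ)/def2-SVP in the gas phase that comes to 5.0 kcal/mol. What does the step release? I find a reaction energy in electronic energy between the separate, relaxed molecules of the two sides at B3LYP-D3(BJ)/def2-SVP in the gas phase that comes to -25.5 kcal/mol.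

What does a change of basis set do with the same functional name in front? The single points give a barrier in electronic energy above the reactant at its lowest located minimum at B3LYP-D3(BJ)/def2-TZVP//B3LYP-D3(BJ)/def2-SVP in the gas phase that comes to 3.7 kcal/mol. As a shift, going from B3LYP-D3(BJ)/def2-SVP to B3LYP-D3(BJ)/def2-TZVP//B3LYP-D3(BJ)/def2-SVP, in electronic energy in the gas phase, lowers the barrier, counted from the reactant at its lowest located minimum, by 1.3 kcal/mol. The reaction energy is next, and it appears as a reaction energy in electronic energy between the separate, relaxed molecules of the two sides at B3LYP-D3(BJ)/def2-TZVP//B3LYP-D3(BJ)/def2-SVP in the gas phase that comes to -24.7 kcal/mol.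

Now the two levels with the other functional name. I take the Pople-type basis before the other one. Here the calculation has a barrier in electronic energy above the reactant at its lowest located minimum at M06-2X/6-311+G(d,p)//B3LYP-D3(BJ)/def2-SVP in the gas phase that comes to 10.2 kcal/mol. Against the geometry's own level, going from B3LYP-D3(BJ)/def2-SVP to M06-2X/6-311+G(d,p)//B3LYP-D3(BJ)/def2-SVP, in electronic energy in the gas phase, raises the barrier, counted from the reactant at its lowest located minimum, by 5.2 kcal/mol. Beside it stands a reaction energy in electronic energy between the separate, relaxed molecules of the two sides at M06-2X/6-311+G(d,p)//B3LYP-D3(BJ)/def2-SVP in the gas phase that comes to -22.3 kcal/mol.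

One level remains. For it I note a barrier in electronic energy above the reactant at its lowest located minimum at M06-2X/def2-TZVP//B3LYP-D3(BJ)/def2-SVP in the gas phase that comes to 10.9 kcal/mol. The two sides are separated by a reaction energy in electronic energy between the separate, relaxed molecules of the two sides at M06-2X/def2-TZVP//B3LYP-D3(BJ)/def2-SVP in the gas phase that comes to -22.0 kcal/mol. And the shift of the barrier: going from B3LYP-D3(BJ)/def2-SVP to M06-2X/def2-TZVP//B3LYP-D3(BJ)/def2-SVP, in electronic energy in the gas phase, raises the barrier, counted from the reactant at its lowest located minimum, by 5.8 kcal/mol.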